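On the board we have two molecules, `N[CH:7]1N[C:5]1(O)[OH:9].C[CH:2]=[CH2:8]>>C[CH:2]([CH3:8])[CH:7](N)N[C:5](O)=[O:9]`. As drawn, one is a three-membered ring of two carbons and one nitrogen, with an amino group on one ring carbon and two hydroxyl groups on the other; the second is an alkene with one methyl group. C8-H9 and C7-C2 form, O9-H9 and C7-C5 break. For names, partner A is `N[CH:7]1N[C:5]1(O)[OH:9]`, which bears C5, H9, C7 and O9, and partner B is `[CH2:8]=[CH:2]C`, which bears C2 and C8. We keep in mind that at the reactant end of the path the two partners lie side by side in one complex.

Reactant end of the path, transition state, product end: in that order, the Wiberg orders (IAO basis, at B3LYP-D3(BJ)/def2-SVP) of the bonds that change: C8-H9 0.03, 0.60, 0.96; C7-C2 0.00, 0.22, 0.96; O9-H9 0.81, 0.28, 0.00; C7-C5 0.93, 0.62, 0.00; C5-O9 0.98, 1.28, 1.67; C2-C8 1.93, 1.33, 1.01.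

O9-H9 is the bond of one hydroxyl group on the ring carbon, and C7-C2 joins the amino-bearing ring carbon to the inner carbon of the alkene; in the calculation, at the transition state O9-H9, which breaks, has gone through 66% of its change in bond order, the most among the bonds that form or break, and C7-C2, which forms, through 23%, the least. Over the bonds that form or break (C8-H9, C7-C2, O9-H9 and C7-C5), and not over those that only change their order, the synchronicity at the transition state comes to 0.74; at 1 all of them would have gone through the same share of their change in bond order.

The IAO charges on the named atoms, at B3LYP-D3(BJ)/def2-SVP, in e, again at the reactant end of the path, the transition state and the product end: H9 0.34, 0.23, 0.12; O9 -0.54, -0.55, -0.52; C5 0.46, 0.51, 0.57; C7 0.04, 0.01, 0.10; C2 -0.10, 0.02, -0.09; C8 -0.32, -0.42, -0.39.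

C2 is the alkene carbon that carries the methyl group, with the methylene end C8 beside it, and we see that at the transition state C2 is more positive than at the reactant end of the path, by 0.12 e, and than at the product end, by 0.11 e. For the alkene with its methyl group as one unit, partner B as a whole bears a net charge of +0.11 e at the transition state: it has given up that much negative charge to the other partner. Added up over the changing bonds that end at one atom, the Wiberg orders at the reactant end of the path, at the transition state and at the product end come to: C2 (C7-C2 and C2-C8): 1.93, 1.55, 1.97, lowest at the transition state. Of every 100 labelled carbon and hydrogen atoms, in the steps computed for this set as this one was, that have two or more changing bonds and are more positive at the transition state than at either end of the path, the sum of these bonds' orders is lowest at the transition state, by 0.10 or more against both ends, in 84, neither lowest nor highest by that much in 15, and highest in 1; C2 is one of the 84 with the lowest sum at the transition state.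

With the reacting atoms in a ring of six at the transition state, and H9 on its way from oxygen to carbon, the calculation gives a barrier in electronic energy above the separated molecules at ωB97M-V/def2-TZVP//B3LYP-D3(BJ)/def2-SVP in the gas phase that comes to 42.5 kcal/mol.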